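Notes to self on the ring closure of `C[C:7](C)=[N:2]C[N:6]=[C:4]=O`. Two new bonds are needed: C7-C4 forms and N2-N6 forms. Nothing on the list breaks outright. C7-N2 drops to a single bond, and N6-C4 drops to a single bond as well, while the oxygen on C4 stays doubly bonded throughout.

Reading the reactant: C7 carries two methyl groups and is doubly bonded to N2. N2 is linked through one methylene carbon to N6, and N6 opens the isocyanate group, with C4 in its middle. The two double bonds therefore sit one methylene apart in the same chain, and the closure is intramolecular. The product is `C[C:7]1(C)[C:4](=O)[N:6]2C[N:2]21`. As drawn it has two fused rings that share the nitrogen-nitrogen bond. One ring holds both nitrogens and the methylene carbon. The other holds both nitrogens, the carbonyl carbon and the carbon bearing the methyl groups.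

At the saddle point the reacting atoms C7, N2, N6 and C4 form a ring of four atoms. The whole reaction, for later reference: `C[C:7](C)=[N:2]C[N:6]=[C:4]=O>>C[C:7]1(C)[C:4](=O)[N:6]2C[N:2]21`.

The saddle point and the minima on both sides were optimised at B3LYP-D3(BJ)/def2-SVP in the gas phase. Every other level below is a single point on those same structures.

Open questions before any energy goes in. How high is the barrier for making both bonds in the same step? What does each of the other levels give for it? What does the dispersion term do to it? What is the energy of the bicyclic product against the open chain?

Convention for these notes: energies are given in electronic energy at B3LYP-D3(BJ)/def2-SVP in the gas phase, unless something else is named, and a barrier is counted from the minimum at the reactant end of the path.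

Barriers come before anything else: with the saddle point and the minima on both sides kept as optimised at B3LYP-D3(BJ)/def2-SVP, the barrier in electronic energy above the minimum at the reactant end of the path in the gas phase comes to 74.0 kcal/mol at B3LYP-D3(BJ)/def2-SVP, 75.0 kcal/mol at B3LYP/def2-SVP, 77.9 kcal/mol at M06-2X/def2-TZVP and 73.7 kcal/mol at ωB97M-V/def2-TZVP.

Reaction energies get a paragraph of their own. At the geometry's own level the calculation gives a reaction energy of 55.4 kcal/mol in electronic energy between the minima at the two ends of the path at B3LYP-D3(BJ)/def2-SVP in the gas phase. With the dispersion term left off there is a reaction energy of 56.0 kcal/mol in electronic energy between the minima at the two ends of the path at B3LYP/def2-SVP//B3LYP-D3(BJ)/def2-SVP in the gas phase. The next single point yields a reaction energy of 49.6 kcal/mol in electronic energy between the minima at the two ends of the path at M06-2X/def2-TZVP//B3LYP-D3(BJ)/def2-SVP in the gas phase. The remaining one has a reaction energy of 47.3 kcal/mol in electronic energy between the minima at the two ends of the path at ωB97M-V/def2-TZVP//B3LYP-D3(BJ)/def2-SVP in the gas phase.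

Now the shifts of the barrier against the geometry's own level, same order of levels. For the dispersion term: at B3LYP-D3(BJ)/def2-SVP, in electronic energy, the D3(BJ) dispersion term moves the barrier, counted from the minimum at the reactant end of the path, by 1.0 kcal/mol, which counts as about the same. Then the next level: in electronic energy in the gas phase, the change from B3LYP-D3(BJ)/def2-SVP to M06-2X/def2-TZVP//B3LYP-D3(BJ)/def2-SVP raises the barrier, counted from the minimum at the reactant end of the path, by 3.9 kcal/mol. And the remaining one: in electronic energy in the gas phase, the change from B3LYP-D3(BJ)/def2-SVP to ωB97M-V/def2-TZVP//B3LYP-D3(BJ)/def2-SVP moves the barrier, counted from the minimum at the reactant end of the path, by 0.3 kcal/mol, which counts as about the same.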